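The forecaster thought of polarity at its first look at the two molecules. The two react as `c1csc(/[CH:4]=[CH:3]/[CH:8]=[CH2:7])c1.C[C:2]#[C:6]C#N>>C[C:2]1=[C:6](C#N)[CH2:7][CH:8]=[CH:3][C@@H:4]1c1cccs1`. The step drawn here, read from left to right, is a Diels-Alder reaction with an alkyne as the dienophile. Partner A is `[CH2:7]=[CH:8]/[CH:3]=[CH:4]/c1cccs1`, which bears C3, C4, C7 and C8, and partner B is `C[C:2]#[C:6]C#N`, which bears C2 and C6.

What can be read off the drawing? Partner A is a chain of four carbons, with the thienyl group on C4 and a bare methylene end at C7. Partner B has a methyl group on C2 and the cyano group on C6. Two bonds form, C7-C6 and C4-C2, and a six-membered ring closes. C8-C3 rises to a double bond, while C7-C8 and C3-C4 each drop to a single bond. In the product, C2 and C6 are joined by a double bond.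

How high should the climb be? The forecaster reasoned that the thienyl group would feed electron density into the chain and that the cyano group would pull it out of the triple bond. It argued that polarising groups on both partners should keep the barrier below that of an unactivated pair. It also judged that this pairing of the ends would miss the most favourable alignment, so the barrier should sit a little above that of the best path.

What should the two forming bonds look like? The forecaster reasoned that C4-C2 would join the thienyl-bearing carbon to the methyl-bearing carbon, and that this contact should stay the longer one. It thought that C7-C6 would join the bare methylene end to the cyano-bearing carbon, which it judged the most accessible spot and mistook for the most electrophilic, though the cyano group makes C2 the electrophilic end of the alkyne. On the forecaster's reasoning, that bond should be the shorter of the two.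

Where on the path should the saddle point lie? The forecaster reasoned that making two new single bonds and a ring should run strongly downhill. It concluded that both forming bonds should remain well above single-bond length, and that the transition state should be central.

What does the calculation find at the saddle point? The structure has a single imaginary frequency of 425i cm-1, and along the path the bonds change in one stage. The optimised geometry has C7-C6 measuring 2.21 Å at the transition state. The forecast of 2.17 Å for C7-C6 proved 0.04 Å too short, which counts as a hit.

The other forming bond appears with C4-C2 measuring 2.39 Å. The forecast of 2.38 Å for C4-C2 proved 0.01 Å too short, which counts as a hit.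

Setting the two side by side, C7-C6 at the transition state, 2.21 Å, is shorter than C4-C2, 2.39 Å. For scale, the calculation has C7-C6 measuring 1.51 Å at the product end of the path and C4-C2 measuring 1.52 Å.

How far has the bonding changed by the saddle point? Charges are IAO charges and bond orders are Wiberg bond orders in the IAO basis, at B3LYP-D3(BJ)/def2-SVP. The two new bonds stand at a bond order of 0.32 for C7-C6 at the transition state and a bond order of 0.26 for C4-C2. The four-carbon chain shows a bond order of 1.37 for C8-C3, a bond order of 1.51 for C7-C8 and a bond order of 1.46 for C3-C4. The former triple bond has a bond order of 2.29 for C6-C2. C7-C6 has covered 32% of the way to its product bond order, and C4-C2 has covered 26% of the way to its product bond order. The two forming bonds have made 29% of their change in bond order on average. The blind forecast that the transition state would be central does not hold: this is an early transition state.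

What passes between the two molecules? Partner A brings the HOMO of partner A at -5.6 eV at B3LYP-D3(BJ)/def2-SVP and the LUMO of partner A at -1.7 eV at B3LYP-D3(BJ)/def2-SVP. Partner B brings the HOMO of partner B at -8.0 eV at B3LYP-D3(BJ)/def2-SVP and the LUMO of partner B at -1.2 eV at B3LYP-D3(BJ)/def2-SVP. The gap from the HOMO of partner B to the LUMO of partner A at B3LYP-D3(BJ)/def2-SVP, 6.2 eV, is larger than the gap from the HOMO of partner A to the LUMO of partner B at B3LYP-D3(BJ)/def2-SVP, 4.4 eV. In the saddle-point structure, partner A has given up 0.12 e of charge at the transition state, and partner B has taken up 0.12 e of charge at the transition state.

What remains is the energy of the step. The level is ωB97X-D/def2-SVP//B3LYP-D3(BJ)/def2-SVP in the gas phase, the energies are given in electronic energy and a barrier is counted from the separated molecules, unless something else is named. Between the two ends of the reaction, the calculation arrives at a -64.9 kcal/mol reaction energy in electronic energy between the separate, relaxed molecules of the two sides at ωB97X-D/def2-SVP//B3LYP-D3(BJ)/def2-SVP in the gas phase.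

Does a surrounding medium move the climb? Going from the gas phase to a conductor-like polarizable continuum model of toluene at B3LYP-D3(BJ)/def2-SVP, in electronic energy, moves the barrier, counted from the separated molecules, by 0.3 kcal/mol: the two values count as about the same. Going from the gas phase to a conductor-like polarizable continuum model of acetonitrile at B3LYP-D3(BJ)/def2-SVP, in electronic energy, moves the barrier, counted from the separated molecules, by 0.6 kcal/mol: the two values count as about the same. Going from the gas phase to the SMD (solvation model based on density) continuum model of toluene at B3LYP-D3(BJ)/def2-SVP, in electronic energy, raises the barrier, counted from the separated molecules, by 1.4 kcal/mol.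

How high is the climb itself, then, across the methods?  Keeping the structures of the saddle point and of the minima on both sides as B3LYP-D3(BJ)/def2-SVP gave them, the barrier in electronic energy above the separated molecules in the gas phase is 16.6 kcal/mol at B3LYP-D3(BJ)/def2-SVP, 19.3 kcal/mol at B3LYP-D3(BJ)/def2-TZVP, 19.9 kcal/mol at M06-2X/6-311+G(d,p), 21.7 kcal/mol at ωB97X-D/6-311+G(d,p) and 20.5 kcal/mol at ωB97X-D/def2-SVP. The blind forecast of 22.0 kcal/mol for the barrier in electronic energy above the separated molecules at ωB97X-D/def2-SVP//B3LYP-D3(BJ)/def2-SVP in the gas phase proved 1.5 kcal/mol too high, which counts as a hit. On the same geometries the more reliable ωB97M-V/def2-TZVP gives this step a barrier of 21.6 kcal/mol and a reaction energy of -60.1 kcal/mol.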